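We write the step on the board and read it from left to right: `[CH:7]#[N+:1][CH2-:8].C/[CH:2]=[CH:9]\CC#N>>C[C@@H:2]1[CH2:8][N:1]=[CH:7][C@@H:9]1CC#N`.

The forecaster thought that the ylide on the left would be among the most reactive dipoles, since it should start out already bent and should face a low intrinsic barrier. As drawn, from left to right, this step is a 1,3-dipolar cycloaddition of a nitrile ylide to an alkene. Partner A is `[CH:7]#[N+:1][CH2-:8]`, which bears N1, C7 and C8, and partner B is `C/[CH:2]=[CH:9]\CC#N`, which bears C2 and C9.

Let us read the drawing before going on. A methyl group stands on C2 and a cyanomethyl group stands on C9, and the two are cis across the double bond. Two bonds form, C7-C9 and C8-C2, while C9-C2 drops to a single bond and N1-C7 drops from a triple to a double bond. The product is a five-membered ring.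

Back to the forecaster and those two substituents. The forecaster reasoned that neither group would be conjugated with the double bond. It argued that the cyano group would pull only mildly from one carbon away, and that no strong polarization would push the barrier down. The two cis substituents should lift the barrier somewhat above the intrinsic value.

Then the geometry at the top of the climb. The forecaster expected C8-C2 to be the shorter of the two forming bonds and C7-C9 the longer, since C7 would have to bend out of a linear arrangement as bonding develops. The forecaster pictured an exothermic step with an early transition state, and both forming distances should stay long.

Now we turn to the calculation. The setting, unless another is named: electronic energy, ωB97M-V/def2-TZVP//B3LYP-D3(BJ)/def2-SVP, the gas phase, with a barrier measured from the separated molecules.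

How high is the climb? A first figure is a 4.1 kcal/mol barrier in electronic energy above the separated molecules at B3LYP-D3(BJ)/def2-SVP in the gas phase. The second figure is a 7.1 kcal/mol barrier in electronic energy above the separated molecules at ωB97M-V/def2-TZVP//B3LYP-D3(BJ)/def2-SVP in the gas phase. The blind forecast of 9.0 kcal/mol for the barrier in electronic energy above the separated molecules at ωB97M-V/def2-TZVP//B3LYP-D3(BJ)/def2-SVP in the gas phase proved 1.9 kcal/mol too high, which counts as a hit.

Carrying on to the closed ring, we arrive at a reaction energy of -76.1 kcal/mol in electronic energy between the separate, relaxed molecules of the two sides at ωB97M-V/def2-TZVP//B3LYP-D3(BJ)/def2-SVP in the gas phase.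

What does the top of the climb look like? The saddle point has a single imaginary frequency of 425i cm-1, and the path runs in one stage. Each partner has to deform to reach that point, and the electronic distortion energy of partner A at B3LYP-D3(BJ)/def2-SVP in the gas phase, 12.2 kcal/mol, is larger than that of partner B, 6.4 kcal/mol. Set against this cost we have an electronic interaction energy of -14.4 kcal/mol between the two distorted partners at the transition state at B3LYP-D3(BJ)/def2-SVP in the gas phase. Turning to the frontier orbitals of the two partners, the gap from the HOMO of partner B to the LUMO of partner A at B3LYP-D3(BJ)/def2-SVP, 6.9 eV, is larger than the gap from the HOMO of partner A to the LUMO of partner B at B3LYP-D3(BJ)/def2-SVP, 5.6 eV.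

Next we take the forming bonds one at a time. The optimised structure has C7-C9 measuring 2.42 Å at the transition state. The forecast of 2.45 Å for C7-C9 proved 0.03 Å too long, which counts as a hit. On the other side of the ring-to-be we find C8-C2 measuring 2.40 Å. The forecast of 2.25 Å for C8-C2 proved 0.15 Å too short, which counts as a hit.

For comparison, we write the finished ring beside it, with C7-C9 measuring 1.52 Å at the product end of the path and C8-C2 measuring 1.55 Å.

How far have the electrons moved at the saddle point? Bond orders are Wiberg bond orders in the IAO basis and charges are IAO charges, at B3LYP-D3(BJ)/def2-SVP. On charge, partner A has given up 0.10 e of charge at the transition state, and partner B has taken up 0.10 e of charge at the transition state. The new bonds stand on the board with a C7-C9 bond order of 0.25 at the transition state and a C8-C2 bond order of 0.27. The bonds already present in partner A and partner B appear with a C9-C2 bond order of 1.63 and an N1-C8 bond order of 1.45.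

That leaves the position of the saddle point along the path. On average the two forming bonds stand at 26% of their change in bond order, and at the transition state, C8-C2 and C7-C9 are about equally far along. The blind forecast that the transition state would be early holds: the transition state is early.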